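`C[C:9]1=[CH:6][CH2:5][S:1](=O)(=O)[CH2:4][CH:3]=[C:2]1c1ccc(F)cc1>>C/[C:9]([CH:6]=[CH2:5])=[C:2](\c1ccc(F)cc1)[CH:3]=[CH2:4].O=[S:1]=O`

`C[C:9]1=[CH:6][CH2:5][S:1](=O)(=O)[CH2:4][CH:3]=[C:2]1C(F)F>>C/[C:9]([CH:6]=[CH2:5])=[C:2](\C(F)F)[CH:3]=[CH2:4].O=[S:1]=O`

One class holds both reactions shown: taken from left to right as drawn, either one is a cheletropic loss of sulfur dioxide from a 2,7-dihydrothiepine 1,1-dioxide to a hexa-1,3,5-triene whose middle double bond is cis along the chain.

One change between the two structures: the group on C2 is 4-fluorophenyl in the 4-fluorophenyl member and difluoromethyl in the difluoromethyl member. The atom labels serve both reactions, so I note the bonds once. Left-hand side of each: one molecule, a seven-membered ring made up of S1, C4, C3, C2, C9, C6 and C5, with two oxygens on S1 and with double bonds at C2-C3 and C6-C9. Right-hand side of each: two molecules. One is sulfur dioxide, which holds S1 and its two oxygens. The other is an open chain of six carbons in the sequence C5, C6, C9, C2, C3, C4.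

Gone on the right are C5-S1 and C4-S1: both break, so the ring is open and S1 has no carbon neighbour. Along the chain, C5-C6, C9-C2 and C3-C4 each rise to a double bond. C6-C9 and C2-C3 each drop to a single bond.

Now the changed group. It stands on C2 on both sides. C2 is an end of C2-C3 and of C9-C2, so the group sits directly on an atom whose bonds change. On the left C2 is a ring atom; on the right it is one end of the chain's middle double bond. Of the two carbons parted from S1, C4 is two bonds away from C2 and C5 is three.

Only the medium changes; the reaction energies stay electronic and at B3LYP-D3(BJ)/def2-SVP; a difference of 1.0 kcal/mol or less is too close to call; above that, the lower reaction energy is the more negative or less positive one; right-hand side less left-hand side, taken between the separate, relaxed molecules of the two sides: that is either member's reaction energy; reactants and products keep their gas-phase structures, and the solvent model is applied to these in a single-point calculation.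

For the reaction energy in the gas phase the calculation returns 16.6 kcal/mol for the 4-fluorophenyl member and 18.0 kcal/mol for the difluoromethyl member; the two differ by 1.4 kcal/mol, with the 4-fluorophenyl member the lower.

The 4-fluorophenyl member's reaction energy in a conductor-like polarizable continuum model of acetonitrile amounts to 20.0 kcal/mol, the difluoromethyl member's to 20.9 kcal/mol; neither is named as the lower, since 0.9 kcal/mol is too close to call.

The difference, the difluoromethyl member's reaction energy less the 4-fluorophenyl member's, is what a formal exchange would cost or give: the difluoromethyl member's reaction forwards together with the 4-fluorophenyl member's backwards.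

The 4-fluorophenyl member's reaction energy shifts by +3.4 kcal/mol between the gas phase and the conductor-like model of acetonitrile; the difluoromethyl member's shifts by +2.9 kcal/mol: the difference goes from +1.4 kcal/mol to +0.9 kcal/mol, a change of 0.5 kcal/mol.

For 128 pairs from 92 reactions of the class, one reaction energy shifts by 3.0 kcal/mol and a pair's difference by 0.4 kcal/mol (median sizes); in eight pairs out of ten the difference changes by 0.7 kcal/mol at most; of 82 pairs with a lower member in the gas phase, that member is still the lower in the conductor-like model of acetonitrile in 70, the other one in none, and the call is too close in 12; this pair was itself counted.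

Given a further pair from this class, the difference in the gas phase serves as the estimate in the conductor-like model of acetonitrile, to within 0.7 kcal/mol eight times out of ten; the lower member stays the lower in 70 of 82 pairs that can be ranked; single reaction energies are shifted at least twice as much, 3.0 kcal/mol against 0.4 kcal/mol in the median; the 0.7 kcal/mol reflects how the differences scatter, not how accurate the continuum model is.

For this pair the rule is off by 0.5 kcal/mol, a miss within the 0.7 kcal/mol that covers eight pairs in ten; in the gas phase the lower reaction energy belongs to the 4-fluorophenyl member; in the conductor-like model of acetonitrile the call is too close.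

How often such an estimate holds was counted on some computed cases of the class; for further cases it may hold less often.

B3LYP-D3(BJ)/def2-SVP puts the gas-phase reaction energies too low: on the same geometries ωB97M-V/def2-TZVP gives +24.1 kcal/mol for the 4-fluorophenyl member and +26.3 kcal/mol for the difluoromethyl member.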